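Bonds to make and break in `C[Se@:7](=[O:9])[CH2:2][CH2:8]CC#N>>C[Se:7][OH:9].N#CC[CH:8]=[CH2:2]`: H8-O9 forms, H8-C8 breaks, C2-Se7 breaks, and C8-C2 rises to a double bond. As drawn, from left to right, this step is a selenoxide syn elimination.

Note to self: go through it atom by atom. The reactant `C[Se@:7](=[O:9])[CH2:2][CH2:8]CC#N` is one neutral open chain with no ring in it. Selenium, Se7, carries three groups as drawn: a methyl group, the oxygen O9 on a double bond, and the methylene carbon C2. The drawing also gives Se7 a stereo mark, so the reactant is written as one definite configuration at selenium.

Now along the chain. C2 is a methylene carbon, bonded to Se7 and to C8, and it bears only its two hydrogens. C8 is a methylene carbon too. One of its two hydrogens is the named H8, the other one stays put, and its remaining bond goes to a cyanomethyl group. So the cyano group stands on the carbon next to C8, and its nitrile carbon is two bonds away from C8. Neither the cyano group nor the methyl group on selenium has a bond on the list of changes. C2 carries no substituent beyond selenium, and C8 carries just the one.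

What happens, read from the drawings: H8 goes from carbon to oxygen, and selenium parts from the carbon chain. One molecule goes in and two come out, all in the one step. On the selenium side the product is `C[Se:7][OH:9]`. Se7 has the same methyl group and now only one further partner, the oxygen O9, drawn with a single bond to selenium and bearing the former H8, which makes it a hydroxyl group. The stereo mark at selenium is gone in this product.

On the carbon side the product is `[CH2:2]=[CH:8]CC#N`, a chain of four carbons. C2 is now the methylene end of an alkene, and C8 is its inner carbon, with one hydrogen and the cyanomethyl group. The cyano triple bond is drawn the same on both sides of the arrow.

How far a bond has come means the share that it has made of its change in Wiberg bond order between the path's two ends; energies are electronic, at B3LYP-D3(BJ)/def2-SVP, in the gas phase, counted from the minimum at the reactant end of the path. 19.9 kcal/mol up to the saddle point, -2.4 kcal/mol from end to end of the path. The saddle point in numbers: H8-O9 1.27 Å (bond order 0.42), H8-C8 1.34 Å (bond order 0.47) and C2-Se7 2.47 Å (bond order 0.48). There the three forming and breaking bonds have come 48% of their way on the mean; in its class, 73 steps computed alike, the median is 46% and eight of ten lie between 44% and 48%: this step lies at the upper edge of that span, within a point of its end. Cut in two at their median reaction energy, -6.7 kcal/mol, these steps stand so: the more downhill half has its saddle points at a median of 46%, the other half at 47%: within a point of each other: in this class the two halves do not part; this step is of the less downhill half. Beside two other classes computed alike, from the most downhill on, each with its median reaction energy and the median of how far the bonds have come at its saddle points: 70 steps of the kind a diimide reduction of an alkyne: -89.3 kcal/mol, 15%; 376 steps of the kind a [2+2] cycloaddition of a ketene with a carbonyl compound to a beta-lactone: -30.4 kcal/mol, 34%; this step's own class, 73 steps: -6.7 kcal/mol, 46%. On a next step of this step's class allow for 2 points to either side of the class's median: eight of ten or more of its steps lie within that. This step's barrier is better taken from ωB97M-V/def2-TZVP, which on the same geometries gives 27.2 kcal/mol.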